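`COC[N:8]=[N+:6]=[N-:7].C[C:5]([N+](=O)[O-])=[CH2:9]>>COC[N:8]1[N:6]=[N:7][CH2:9][C@:5]1(C)[N+](=O)[O-]`

`C[N:8]=[N+:6]=[N-:7].C[C:5]([N+](=O)[O-])=[CH2:9]>>C[N:8]1[N:6]=[N:7][CH2:9][C@:5]1(C)[N+](=O)[O-]`

As drawn, from left to right, either reaction is a 1,3-dipolar cycloaddition of an azide to an alkene.

The single change: N8 carries a methoxymethyl group in the methoxymethyl member and a methyl group in the methyl member. Everything else in the two drawings is identical. Note for later: this group stands directly on N8, one of the two azide atoms that take on a new bond, but the group itself lies outside the reacting atoms. In the methoxymethyl member, a methylene carbon joins N8 to the ether oxygen, which carries its own methyl; in the methyl member, a single carbon is attached to N8. Each azide is a chain of three nitrogens, N8, N6 and N7, drawn with the positive charge on N6 and the negative charge on N7. The alkene partner is the same in both: C5 bears a methyl group and a nitro group and is double-bonded to the methylene end, C9. In both reactions, N8-C5 forms and N7-C9 forms. C5-C9 drops to a single bond, and N8-N6 drops to a single bond. Each product is a five-membered ring of N8, N6, N7, C9 and C5, drawn with a double bond between N6 and N7, and C5 keeps its methyl and nitro groups.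

A barrier means, for both members, the height above the separated molecules; no structure is optimised anew in the solvent model: the geometries are the gas-phase ones; no lower barrier is named where the two lie within 1.0 kcal/mol; electronic energy and the level B3LYP-D3(BJ)/def2-SVP hold for every barrier here.

In the gas phase the barrier is 11.8 kcal/mol for the methoxymethyl member and 10.3 kcal/mol for the methyl member: the two lie 1.5 kcal/mol apart, and the methyl member has the lower barrier.

The barriers in a conductor-like polarizable continuum model of acetonitrile are 13.6 kcal/mol for the methoxymethyl member and 12.6 kcal/mol for the methyl member; with 1.0 kcal/mol between the two, the barriers are too close to call.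

The change from the gas phase to the conductor-like model of acetonitrile moves the methoxymethyl member's barrier by +1.8 kcal/mol and the methyl member's by +2.3 kcal/mol; the gap between the two, counted as the methyl member's barrier less the methoxymethyl member's, changes from -1.5 kcal/mol to -1.0 kcal/mol, by 0.5 kcal/mol.

Taking the counted pairs of the class together, 490 pairs of 505 reactions, a single barrier moves by a median of 1.4 kcal/mol, the gap of a pair by a median of 0.5 kcal/mol, signs left aside; eight of ten gaps keep within 1.1 kcal/mol; among the 278 pairs with a called gap in the gas phase the order is the same in the conductor-like model of acetonitrile for 228, the other way round for none and too close to call for 50; this pair is one of those counted.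

With a further pair of the class in view, the gap in the conductor-like model of acetonitrile is estimated as the gap in the gas phase, plus or minus 1.1 kcal/mol in eight cases of ten; a barrier by itself moves by 1.4 kcal/mol in the median, at least twice as far as a gap (0.5 kcal/mol); these numbers are on the change of medium alone, not on how true the continuum model is.

Here the gap moves by 0.5 kcal/mol and so lies within the 1.1 kcal/mol that eight of ten keep; and the order that is called in the gas phase cannot be called in the conductor-like model of acetonitrile.

How often such an estimate holds was counted on some computed cases of the class; for further cases it may hold less often.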